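Look at the ring with me before anything else. The reactant `COc1[nH]c[n:4][cH:1]1` is a ring of five atoms: two nitrogens and three carbons. One nitrogen already carries a hydrogen; the other, N4, carries none. Next to N4 sits C1, which holds the hydrogen H1. On the other side of C1 is the ring carbon that bears the methoxy group. So the two reacting atoms are direct neighbours in the ring, and the methoxy group stands one carbon away from C1.

What has to happen? Read the product, `COc1[nH][cH+][nH:4][c-:1]1`. The former H1 now sits on N4, and C1 is drawn with a negative formal charge, while the carbon between the two nitrogens is drawn with a positive one. Both nitrogens now carry a hydrogen. The bookkeeping is short: C1-H1 breaks, and N4-H1 forms. One hydrogen passes from a carbon to the adjacent nitrogen, and nothing else in the drawing is rebonded.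

Now the questions. How high is the barrier for this shift of H1? And what number do you get for that barrier when the energy is evaluated at another level? You need a convention for that, and here it is: barriers are counted from the minimum at the reactant end of the path; unless something else is named they are given in electronic energy, in the gas phase, at B3LYP-D3(BJ)/def2-SVP. The saddle point and the minima on both sides of it were optimised at that level, and each other level is a single point on those structures.

Take the barriers in turn, beginning with the level of the geometries and its partner that lacks the dispersion term, then going on to the two levels with the other basis set. Across the four levels, the barrier in electronic energy above the minimum at the reactant end of the path in the gas phase, always with the saddle point and the minima on both sides as optimised at B3LYP-D3(BJ)/def2-SVP, comes to 84.6 kcal/mol at B3LYP-D3(BJ)/def2-SVP, 84.5 kcal/mol at B3LYP/def2-SVP, 84.3 kcal/mol at M06-2X/def2-TZVP and 83.9 kcal/mol at ωB97M-V/def2-TZVP.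

What about the energy of the product end? At the level of the geometries the calculation gives a 42.9 kcal/mol reaction energy in electronic energy between the minima at the two ends of the path at B3LYP-D3(BJ)/def2-SVP in the gas phase. The single points return a 42.8 kcal/mol reaction energy in electronic energy between the minima at the two ends of the path at B3LYP/def2-SVP//B3LYP-D3(BJ)/def2-SVP in the gas phase. Next you have a 42.4 kcal/mol reaction energy in electronic energy between the minima at the two ends of the path at M06-2X/def2-TZVP//B3LYP-D3(BJ)/def2-SVP in the gas phase. The remaining level yields a 42.3 kcal/mol reaction energy in electronic energy between the minima at the two ends of the path at ωB97M-V/def2-TZVP//B3LYP-D3(BJ)/def2-SVP in the gas phase.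

Now the shifts in the barrier, in the same order of levels. What does the dispersion term do here? For this saddle point, at B3LYP-D3(BJ)/def2-SVP, in electronic energy, the D3(BJ) dispersion term moves the barrier, counted from the minimum at the reactant end of the path, by 0.1 kcal/mol, which counts as about the same. And the two other levels? For one of them, set against B3LYP-D3(BJ)/def2-SVP, M06-2X/def2-TZVP//B3LYP-D3(BJ)/def2-SVP moves the barrier, counted from the minimum at the reactant end of the path, by 0.4 kcal/mol, which counts as about the same, both in electronic energy in the gas phase. For the other, set against B3LYP-D3(BJ)/def2-SVP, ωB97M-V/def2-TZVP//B3LYP-D3(BJ)/def2-SVP moves the barrier, counted from the minimum at the reactant end of the path, by 0.7 kcal/mol, which counts as about the same, both in electronic energy in the gas phase.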